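Two bonds have to break in `C[C:5]1=[CH:2][CH:4]=[C:1](C2OCCO2)[CH2:7][S:9](=O)(=O)[CH2:8]1>>C[C:5](/[CH:2]=[CH:4]\[C:1](C1OCCO1)=[CH2:7])=[CH2:8].O=[S:9]=O`: C7-S9 and C8-S9. No bond forms between atoms that were apart. As drawn, from left to right, this step is a cheletropic loss of sulfur dioxide from a 2,7-dihydrothiepine 1,1-dioxide to a hexa-1,3,5-triene whose middle double bond is cis along the chain. The reactant `C[C:5]1=[CH:2][CH:4]=[C:1](C2OCCO2)[CH2:7][S:9](=O)(=O)[CH2:8]1` is a seven-membered ring of six carbons and one sulfur. S9 bears two oxygens, each drawn with a double bond, and its two ring neighbours are the methylene carbons C7 and C8. Between these methylene carbons runs a chain of four carbons, C5, C2, C4 and C1, drawn as a diene with the double bonds C2-C5 and C1-C4 joined by the single bond C4-C2. C5, next to C8, bears a methyl group. C1, next to C7, bears a dioxolane ring, attached through the carbon that stands between that ring's two oxygens. C2 and C4 each bear one hydrogen, and C7 and C8 each bear two. With both carbon-sulfur bonds lost, S9 leaves with its two oxygens as `O=S=O`. In the open chain `[CH2:8]=[C:5](C)/[CH:2]=[CH:4]\[C:1](=[CH2:7])C1OCCO1`, C7-C1 rises to a double bond at the carbon bearing the dioxolane ring, C5-C8 rises to a double bond at the carbon bearing the methyl group, and C4-C2 rises to the cis double bond in the middle of the chain, while C1-C4 and C2-C5 each drop to a single bond. C7 and C8 are now terminal methylene ends. Barriers from the reactant at its lowest located minimum, in electronic energy, in the gas phase, on geometries optimised at B3LYP-D3(BJ)/def2-SVP. This step's barrier is 20.9 kcal/mol at B3LYP-D3(BJ)/def2-SVP and 26.4 kcal/mol at B3LYP-D3(BJ)/def2-TZVP: it moves by +5.5 kcal/mol. The 109 steps of its class computed alike show +4.9 kcal/mol in the median for that change, eight of ten between +4.3 kcal/mol and +5.3 kcal/mol: this step lies over the upper end of that span. An estimate for a next step of the class computed alike: its barrier at B3LYP-D3(BJ)/def2-SVP and the class's median on top, 0.6 kcal/mol either way, for the barrier at B3LYP-D3(BJ)/def2-TZVP; eight of ten or more of the counted steps bear that out. 5.5 kcal/mol is this step's miss with nothing added, 0.6 kcal/mol its miss with the median added (20.9 kcal/mol gives 25.8 kcal/mol, against 26.4 kcal/mol at B3LYP-D3(BJ)/def2-TZVP); the second is within the allowance; the allowance is the greater distance from the median to an end of the span, so a step past the end nearer the median may still lie within it. None of the 109 steps counted is this step. With the geometries unchanged, a better level, ωB97M-V/def2-TZVP, gives this step a barrier of 37.7 kcal/mol.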